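As drawn in `CC(=O)[C:9]#[N+:8][N-:1]C.CO[C:5]#[CH:2]>>CO[c:5]1[c:9](C(C)=O)[n:8][n:1](C)[cH:2]1`, an acetyl group sits on C9 and a methyl group on N1 of one molecule, while a methoxy group sits on C5 and a single hydrogen on C2 of the other. The step drawn here, read from left to right, is a 1,3-dipolar cycloaddition of a nitrile imine to an alkyne. The nitrile imine `C[N-:1][N+:8]#[C:9]C(C)=O` contains the three-atom chain C9, N8, N1. C9 is triply bonded to N8, which carries the formal positive charge. N1 is singly bonded to N8 and carries the formal negative charge, so the two formal charges stand on neighbouring nitrogen atoms and the molecule is neutral overall. C9 and N1 are the ends of this chain. C9 is joined to the carbonyl carbon of the acetyl group, so a carbonyl group stands directly next to a reacting atom. The alkyne `[CH:2]#[C:5]OC` has its triple bond between C5 and C2; C5 is joined to the oxygen of the methoxy group, and C2 is the terminal carbon. The labels pair the ends: C9 meets C5, the carbon with the methoxy group, and N1 meets C2, the carbon with the hydrogen. C9-C5 forms and N1-C2 forms, so two new bonds link the two molecules. C9-N8 drops to a double bond, and C5-C2 drops to a double bond. The product `CO[c:5]1[cH:2][n:1](C)[n:8][c:9]1C(C)=O` has a new five-membered ring made of C5, C9, N8, N1 and C2, with the two nitrogen atoms adjacent, and it carries no formal charges. Every atom of both molecules remains in it.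

Both barriers count from the separated molecules, at B3LYP-D3(BJ)/def2-SVP in the gas phase, with geometries and harmonic frequencies of that level; in this class two molecules meet at the saddle point. Added here is the change in zero-point energy, the energy that a molecule's vibrations keep even at absolute zero. A correction of +0.7 kcal/mol leads from 5.5 kcal/mol in electronic energy to 6.2 kcal/mol with zero-point energy. 108 reactions counted for the class: a median correction of +0.8 kcal/mol, four in five between +0.5 kcal/mol and +1.1 kcal/mol. What to try on a further reaction of the class: add 0.8 kcal/mol, allow a margin of 0.3 kcal/mol; at least four cases in five stayed inside that. This reaction's own sum, 6.3 kcal/mol, misses the computed 6.2 kcal/mol by 0.1 kcal/mol: inside the margin.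

How often such an estimate holds was counted on some computed cases of the class; for further cases it may hold less often.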